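Two bonds have to be made in `C[N+:2](=[CH2:1])[CH2-:4].CO/[CH:5]=[CH:9]/C>>CO[C@H:5]1[CH2:4][N:2](C)[CH2:1][C@@H:9]1C`: C1-C9 and C4-C5. Nothing drawn has to be broken outright, but C1-N2 drops to a single bond and C9-C5 drops to a single bond. The product is a ring of five atoms with N2 in it, the methoxy group on C5 and the methyl group on C9. That is the hydrogen member, where C1 carries only hydrogens.

The ethyl member starts from `[CH2-:4]/[N+:2](C)=[CH:1]\CC` and meets the same partner, `C/[CH:9]=[CH:5]/OC`. One hydrogen on C1 has been swapped for an ethyl group, and nothing else differs. The new group sits directly on an atom that gains a bond, at one end of C1-C9. A chemist planning this pair has three questions. What does the swap do to the barrier? What happens at C1-C9, the bond on the changed carbon? And what happens at C4-C5, the new bond at the other end?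

Energies come into it now. Unless something else is named, an energy here is an electronic energy at ωB97M-V/def2-TZVP on geometries from B3LYP-D3(BJ)/def2-SVP in the gas phase and a barrier is counted from the separated molecules. In the calculation, going from the hydrogen member to the ethyl member raises the barrier in electronic energy above the separated molecules at ωB97M-V/def2-TZVP//B3LYP-D3(BJ)/def2-SVP in the gas phase by 4.4 kcal/mol, from 3.0 kcal/mol to 7.4 kcal/mol.

Now for the transition states. In both members the reacting atoms form a ring of five atoms, exo. Endo and exo go by the alkene's methyl group here, and not by its ether group. By bond order is meant the Wiberg bond order in the IAO basis, at B3LYP-D3(BJ)/def2-SVP. Along the path, the transition state is early in both members.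

Start with the changed carbon and its bond, C1-C9. Here the two members are about the same in the C1-C9 distance, the mean share of their change in bond order that the two forming bonds have made and the synchronicity, all at the transition state.

Then comes the bond at the other end, C4-C5, where C4-C5 at the transition state of the hydrogen member, 2.48 Å, is longer than that bond at the transition state of the ethyl member, 2.44 Å.

Within each member, the two new bonds can be set side by side. C4-C5 at the transition state of the hydrogen member, 2.48 Å, is longer than C1-C9, 2.42 Å, while C1-C9 at the transition state of the ethyl member, 2.45 Å, and C4-C5, 2.44 Å, are about the same.

How do they compare by bond order? At the transition state of the hydrogen member, C1-C9 and C4-C5 are about equally far along, and at the transition state of the ethyl member, C4-C5 and C1-C9 are about equally far along.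

Where does the step end once the ring is closed? The reaction energy in electronic energy between the separate, relaxed molecules of the two sides at ωB97M-V/def2-TZVP//B3LYP-D3(BJ)/def2-SVP in the gas phase for the hydrogen member, -70.3 kcal/mol, is lower than that for the ethyl member, -68.4 kcal/mol.

Finally, the two barriers once more, this time on the method that produced the geometries: the barrier in electronic energy above the separated molecules at B3LYP-D3(BJ)/def2-SVP in the gas phase for the hydrogen member, -0.5 kcal/mol, is lower than that for the ethyl member, 3.0 kcal/mol.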